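`c1ccc(/[N:9]=[CH:5]/[O:3][c:4]2ccccc2)cc1`

C4-N9 forms and C4-O3 breaks: that much can be read from the drawn reaction, `c1ccc(/[N:9]=[CH:5]/[O:3][c:4]2ccccc2)cc1>>c1ccc([N:9]([CH:5]=[O:3])[c:4]2ccccc2)cc1`. The ring carbon C4 starts out on O3 and ends up on N9. In the same step, O3-C5 rises to a double bond and C5-N9 drops to a single bond. C5 stays attached to both O3 and N9 on both sides of the arrow, and it keeps its hydrogen. N9 keeps its own phenyl ring throughout. The reactant `C(=N\c1ccccc1)/Oc1ccccc1` becomes the product `O=CN(c1ccccc1)c1ccccc1`, and the drawing says nothing on what that exchange costs. A careful reader has to ask three things. How high is the climb? What differs from member to member? And what changes along with the climb?

The second question can be settled from the structures alone. The six members differ at one place, the ring carbon para to C4, on the ring that bears C4. That carbon takes part in none of the bonds that change. The phenyl ring on N9 is the same in all six.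

Sorted by the atom attached to the ring at the varied place, the members fall into four groups. Hydrogen stands there in the hydrogen member, `C(=N\c1ccccc1)/Oc1ccccc1`, and bromine in the bromo member, `Brc1ccc(O/C=N/c2ccccc2)cc1`. Carbon is the attached atom in the difluoromethyl member, `FC(F)c1ccc(O/C=N/c2ccccc2)cc1`, the formyl member, `O=Cc1ccc(O/C=N/c2ccccc2)cc1`, and the methyl member, `Cc1ccc(O/C=N/c2ccccc2)cc1`. Nitrogen is the attached atom in the nitro member, `O=[N+]([O-])c1ccc(O/C=N/c2ccccc2)cc1`, which carries formal charges on that nitrogen and on one oxygen as drawn. A second grouping cuts across the first: the formyl and nitro members both have a double bond to oxygen on the attached atom.

Does a change at that position reach the barrier at all? Only numbers can answer that, and their terms have to be fixed beforehand: unless something else is named, an energy here is an electronic energy at ωB97M-V/def2-TZVP on geometries from B3LYP-D3(BJ)/def2-SVP in the gas phase, and a barrier is counted from the reactant at its lowest located minimum. Begin with the two members that have a single atom at the varied place: the barrier in electronic energy above the reactant at its lowest located minimum at ωB97M-V/def2-TZVP//B3LYP-D3(BJ)/def2-SVP in the gas phase for the hydrogen member, 45.0 kcal/mol, and that for the bromo member, 44.7 kcal/mol, are about the same. Two of the groups attached through carbon come next: the barrier in electronic energy above the reactant at its lowest located minimum at ωB97M-V/def2-TZVP//B3LYP-D3(BJ)/def2-SVP in the gas phase for the difluoromethyl member, 42.8 kcal/mol, is higher than that for the formyl member, 41.2 kcal/mol. The third group attached through carbon pairs with the nitro member: the barrier in electronic energy above the reactant at its lowest located minimum at ωB97M-V/def2-TZVP//B3LYP-D3(BJ)/def2-SVP in the gas phase for the nitro member, 40.4 kcal/mol, is lower than that for the methyl member, 45.8 kcal/mol. The whole series covers a range of 5.4 kcal/mol between the lowest and the highest value of the barrier in electronic energy above the reactant at its lowest located minimum at ωB97M-V/def2-TZVP//B3LYP-D3(BJ)/def2-SVP in the gas phase in the series.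

A barrier by itself names no companion. What has to be known now is which other quantity moves from member to member, and each candidate needs its own test. A barrier is the gap between the reactant and the transition state. The reaction energy is the gap between the two ends of the arrow, and it is the obvious place to look. What does the calculation give for it across the six? In rising order of the reaction energy in electronic energy between the separate, relaxed molecules of the two sides at ωB97M-V/def2-TZVP//B3LYP-D3(BJ)/def2-SVP in the gas phase: the methyl member, -18.0 kcal/mol, and the difluoromethyl member, -17.9 kcal/mol, and the bromo member, -17.8 kcal/mol, and the hydrogen member, -17.8 kcal/mol, and the formyl member, -17.5 kcal/mol, and the nitro member, -17.5 kcal/mol, about the same.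

The next candidates lie inside the transition state, and they call for a definition of terms: charges are IAO charges and bond orders are Wiberg bond orders in the IAO basis, at B3LYP-D3(BJ)/def2-SVP. Where does that structure stand on the way from reactant to product? In the calculation, the transition state is central in all six members. That statement covers the series as a whole, and the sceptic still wants each member's two bonds, the new one and the old one. How far has each come?

Take the hydrogen member: C4-N9 has covered 45% of the way to its product bond order at the transition state of the hydrogen member, and C4-O3 has covered 49% of the way to its product bond order. The verdict on that pair is short: at the transition state of the bromo member, C4-O3 and C4-N9 are about equally far along, and at the transition state of the hydrogen member, C4-O3 and C4-N9 are about equally far along. The bromo member has its own figures: C4-N9 has covered 46% of the way to its product bond order at the transition state of the bromo member, and C4-O3 has covered 48% of the way to its product bond order. Now the methyl member: C4-N9 has covered 45% of the way to its product bond order at the transition state of the methyl member, and C4-O3 has covered 50% of the way to its product bond order. The difluoromethyl member answers the same question: C4-N9 has covered 48% of the way to its product bond order at the transition state of the difluoromethyl member, and C4-O3 has covered 46% of the way to its product bond order. Then come the two members with a double bond to oxygen on the attached atom. For the formyl member, the computed structure gives this pair: C4-N9 has covered 50% of the way to its product bond order at the transition state of the formyl member, and C4-O3 has covered 42% of the way to its product bond order. The nitro member closes the list of bonds: C4-N9 has covered 50% of the way to its product bond order at the transition state of the nitro member, and C4-O3 has covered 41% of the way to its product bond order.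

Bond orders are one way of measuring the new bond. A distance is a separate way, and it needs no scheme of charges or orders behind it. How long is the new bond at the transition state in each member? In rising order of the length of C4-N9 at the transition state: the nitro member, 1.79 Å, and the formyl member, 1.81 Å, about the same; the difluoromethyl member, 1.86 Å; the bromo member, 1.90 Å, and the hydrogen member, 1.92 Å, and the methyl member, 1.93 Å, about the same. Does that distance go along with the barrier here?

Among the six members, in every pair that differs in both, the lower barrier in electronic energy above the reactant at its lowest located minimum at ωB97M-V/def2-TZVP//B3LYP-D3(BJ)/def2-SVP in the gas phase goes with the shorter C4-N9 distance at the transition state; in one further pair the barrier differs though that distance does not.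

N9 is the atom that takes up C4 in every member. What charge does it carry at that point? The optimised structures have a charge of -0.23 e on N9 at the transition state of the hydrogen member, a charge of -0.23 e on N9 at the transition state of the bromo member and a charge of -0.24 e on N9 at the transition state of the methyl member. The other three members have a charge of -0.21 e on N9 at the transition state of the difluoromethyl member, a charge of -0.19 e on N9 at the transition state of the formyl member and a charge of -0.19 e on N9 at the transition state of the nitro member. Does the charge on N9 go along with the barrier?

Among the six members, in every pair that differs in both, the lower barrier in electronic energy above the reactant at its lowest located minimum at ωB97M-V/def2-TZVP//B3LYP-D3(BJ)/def2-SVP in the gas phase goes with the less negative charge on N9 at the transition state; in five further pairs the barrier differs though that charge does not.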